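`[CH3:3][CH3:5].C=N[N:1]=[CH2:4]`

Six reacting atoms, running C3, H3, C4, N1, H5, C5, make up the ring at the saddle point of this step: `[CH3:3][CH3:5].C=N[N:1]=[CH2:4]>>[CH2:3]=[CH2:5].C=N[NH:1][CH3:4]`. The steps of one class all share one pattern of changing bonds between the same elements; in this step a carbon-hydrogen bond forms, a hydrogen-nitrogen bond forms, two carbon-hydrogen bonds break, a carbon-carbon single bond becomes a double bond and a carbon-nitrogen double bond becomes a single bond; the members are steps that start from two molecules, taken from a public data set and computed anew. The class takes in which changing bonds share an atom and leaves out all else in a structure; in size the members go up to 9 non-hydrogen atoms. One reactant, `[CH3:3][CH3:5]`, is ethane: C3 and C5 are joined by a single bond, and each carries three hydrogens, of which H3 on C3 and H5 on C5 are the two that react. The other reactant, `C=N[N:1]=[CH2:4]`, is a chain of four heavy atoms with two nitrogens at its centre, joined to each other by a single bond. Each nitrogen carries a methylene end through a double bond; the reacting end is C4, and its nitrogen is N1. C4 bears two hydrogens, while N1 bears none, and its other neighbour is the second nitrogen. Both hydrogens that react leave ethane and arrive on the two atoms of one double bond of the partner. C3-H3 breaks and H3-C4 forms; C5-H5 breaks and H5-N1 forms. C5-C3 rises to a double bond, and C4-N1 drops to a single bond. The products are ethene, `[CH2:3]=[CH2:5]`, in which C3 and C5 each bear two hydrogens, and `C=N[NH:1][CH3:4]`, whose C4 is now a methyl carbon and whose N1 bears the former H5. Both barriers count from the separated molecules, at B3LYP-D3(BJ)/def2-SVP, with geometries and harmonic frequencies of that level, as ideal gases at 298.15 K and 1 atm each; in this class two molecules meet at the saddle point. A Gibbs free energy of activation adds to the electronic barrier the changes in zero-point energy, thermal enthalpy and, times minus the temperature, entropy. This step's barrier goes from 44.5 kcal/mol in electronic energy to 52.0 kcal/mol in free energy: by +7.5 kcal/mol. The entropy term alone comes to +11.4 kcal/mol: at the saddle point two molecules move as one unit, and free motion has turned into vibration. In the 43 steps counted for this class the median correction is +8.6 kcal/mol, four in five from +7.4 kcal/mol to +9.4 kcal/mol; this step's correction lies inside that range. To estimate a further step of this class, add 8.6 kcal/mol to its electronic barrier and expect to be within 1.2 kcal/mol, as for at least four in five counted steps. On this step the rule predicts 53.1 kcal/mol, the calculation finds 52.0 kcal/mol, 1.1 kcal/mol away, inside the margin. On the same geometries the more reliable ωB97M-V/def2-TZVP gives this step an electronic barrier of 53.5 kcal/mol.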